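`CS/[CH:5]=[CH:6]/[CH:4]=[CH2:9].C=CC(=O)[CH:1]=[CH2:8]`

Student: How high is the barrier of this cycloaddition, and how does the number depend on the level at which it is evaluated?

Begin with the bonds. C9-C1 forms and C5-C8 forms, and these are the two new single bonds of the product. Within the diene `CS/[CH:5]=[CH:6]/[CH:4]=[CH2:9]`, C9-C4 drops to a single bond, C6-C5 drops to a single bond, and C4-C6 rises to a double bond. In the other reactant, `C=CC(=O)[CH:1]=[CH2:8]`, C1-C8 drops to a single bond. The methylthio group stands on C5, and the carbonyl carbon with its untouched vinyl group stands on C1. The product `C=CC(=O)[C@@H]1CC=C[C@@H](SC)C1` is a cyclohexene that carries both groups.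

At the saddle point the reacting atoms form a ring of six atoms, the diene is s-cis and the approach is exo. This saddle point and the minima on both sides were optimised at B3LYP-D3(BJ)/def2-SVP in the gas phase; every other level is a single point on those geometries.

What does the climb to this saddle point cost, and what does each level make of it? A convention is needed before any energy is named: barriers are counted from the separated molecules; unless something else is named they are given in electronic energy, in the gas phase, at B3LYP-D3(BJ)/def2-SVP.

Take the geometry's own level to start with. There the approach of the two molecules meets an 8.9 kcal/mol barrier in electronic energy above the separated molecules at B3LYP-D3(BJ)/def2-SVP in the gas phase. Keeping the name of the method and exchanging the basis set, the same structures show an 8.3 kcal/mol barrier in electronic energy above the separated molecules at B3LYP-D3(BJ)/6-31G(d)//B3LYP-D3(BJ)/def2-SVP in the gas phase. With the third level, the single points yield a 15.3 kcal/mol barrier in electronic energy above the separated molecules at ωB97M-V/def2-TZVP//B3LYP-D3(BJ)/def2-SVP in the gas phase.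

And what is released once both bonds are closed? At the geometry's own level the calculation finds a -43.7 kcal/mol reaction energy in electronic energy between the separate, relaxed molecules of the two sides at B3LYP-D3(BJ)/def2-SVP in the gas phase. The second level has a -44.2 kcal/mol reaction energy in electronic energy between the separate, relaxed molecules of the two sides at B3LYP-D3(BJ)/6-31G(d)//B3LYP-D3(BJ)/def2-SVP in the gas phase. The third has a -45.5 kcal/mol reaction energy in electronic energy between the separate, relaxed molecules of the two sides at ωB97M-V/def2-TZVP//B3LYP-D3(BJ)/def2-SVP in the gas phase.

Now the shifts of the barrier against the geometry's own level, in the same order of levels. For the second level, in electronic energy in the gas phase, the change from B3LYP-D3(BJ)/def2-SVP to B3LYP-D3(BJ)/6-31G(d)//B3LYP-D3(BJ)/def2-SVP moves the barrier, counted from the separated molecules, by 0.6 kcal/mol, which counts as about the same. For the third, in electronic energy in the gas phase, the change from B3LYP-D3(BJ)/def2-SVP to ωB97M-V/def2-TZVP//B3LYP-D3(BJ)/def2-SVP raises the barrier, counted from the separated molecules, by 6.4 kcal/mol.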